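In the diene `CO[C:1]1=[CH:4]C[CH:6]=[CH:9]1` a methoxy group sits on C1, and C1 lies between the ring carbons C4 and C9. The conjugated chain runs C4, C1, C9, C6, and a methylene group links its two ends, C4 and C6, into a five-membered ring. In the alkene `N#C/[CH:7]=[CH:5]/Cl` chlorine sits on C5 and the cyano group on C7, on opposite sides of the double bond. The product `CO[C:1]1=[CH:9][C@@H:6]2C[C@H:4]1[C@@H:5](Cl)[C@@H:7]2C#N` shows what has to happen. C4-C5 forms and C6-C7 forms. C4-C1 drops to a single bond, C9-C6 drops to a single bond and C5-C7 drops to a single bond, while C1-C9 rises to a double bond that still carries the methoxy group. At the saddle point the reacting atoms form a ring of six atoms, and its shape is endo. Chlorine thus ends up beside the carbon next to the methoxy-bearing C1, and the cyano group beside C6.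

The saddle point and the minima on both sides were optimised at B3LYP-D3(BJ)/def2-SVP; every other level is a single point on those geometries. How high is the barrier at the geometry's own level, and what number does each other level give for this same step? On conventions, energies are given in electronic energy at B3LYP-D3(BJ)/def2-SVP in the gas phase, unless something else is named, and a barrier is counted from the separated molecules. The optimisation level yields a 6.3 kcal/mol barrier in electronic energy above the separated molecules at B3LYP-D3(BJ)/def2-SVP in the gas phase, and the step ends with a reaction energy of -31.7 kcal/mol in electronic energy between the separate, relaxed molecules of the two sides at B3LYP-D3(BJ)/def2-SVP in the gas phase.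

The next level keeps the name of the functional and changes the basis set. It gives a 10.7 kcal/mol barrier in electronic energy above the separated molecules at B3LYP-D3(BJ)/def2-TZVP//B3LYP-D3(BJ)/def2-SVP in the gas phase. Against the starting value, in electronic energy in the gas phase, the change from B3LYP-D3(BJ)/def2-SVP to B3LYP-D3(BJ)/def2-TZVP//B3LYP-D3(BJ)/def2-SVP raises the barrier, counted from the separated molecules, by 4.4 kcal/mol. Its companion is a reaction energy of -25.2 kcal/mol in electronic energy between the separate, relaxed molecules of the two sides at B3LYP-D3(BJ)/def2-TZVP//B3LYP-D3(BJ)/def2-SVP in the gas phase.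

Next in line stands a 7.9 kcal/mol barrier in electronic energy above the separated molecules at PBE0-D3(BJ)/def2-TZVP//B3LYP-D3(BJ)/def2-SVP in the gas phase. Here in electronic energy in the gas phase, the change from B3LYP-D3(BJ)/def2-SVP to PBE0-D3(BJ)/def2-TZVP//B3LYP-D3(BJ)/def2-SVP raises the barrier, counted from the separated molecules, by 1.6 kcal/mol.

Two levels remain. One of them returns a 10.3 kcal/mol barrier in electronic energy above the separated molecules at ωB97X-D/def2-SVP//B3LYP-D3(BJ)/def2-SVP in the gas phase, and in electronic energy in the gas phase, the change from B3LYP-D3(BJ)/def2-SVP to ωB97X-D/def2-SVP//B3LYP-D3(BJ)/def2-SVP raises the barrier, counted from the separated molecules, by 4.0 kcal/mol. The other returns a 14.6 kcal/mol barrier in electronic energy above the separated molecules at ωB97X-D/def2-TZVP//B3LYP-D3(BJ)/def2-SVP in the gas phase, and in electronic energy in the gas phase, the change from B3LYP-D3(BJ)/def2-SVP to ωB97X-D/def2-TZVP//B3LYP-D3(BJ)/def2-SVP raises the barrier, counted from the separated molecules, by 8.3 kcal/mol. Outside that comparison, ωB97M-V/def2-TZVP, which benchmarks usually find more accurate, gives this step a barrier of 13.1 kcal/mol and a reaction energy of -35.0 kcal/mol on the same geometries.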